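`C/[N:5]=[C:7](C)/[CH:8]=[C:6](/C)[O:1][C:3](C)=O>>C[N:5](/[C:7](C)=[CH:8]\[C:6](C)=[O:1])[C:3](C)=O`

`C[C:3](=O)[O:1]/[C:6](C)=[CH:8]\[C:7](C)=[N:5]\C(F)(F)F>>C[C:3](=O)[N:5](C(F)(F)F)/[C:7](C)=[CH:8]\[C:6](C)=[O:1]`

Read from left to right, both reactions drawn here are of one class: each is a 1,5-shift of an acyl group from oxygen to nitrogen.

Same in both: an open chain running N5, C7, C8, C6, O1, with a methyl group on C7, a methyl group on C6 and one hydrogen on C8. N5 is double-bonded to C7, and C8 is double-bonded to C6. O1 carries an acetyl group through its carbonyl carbon, C3. Each reactant is an enol acetate with an imine at the other end of the chain. Bond changes, for both members: N5-C3 forms and O1-C3 breaks. In the chain, C7-C8 rises to a double bond, C6-O1 rises to a double bond, N5-C7 drops to a single bond, and C8-C6 drops to a single bond. The one group that changes is the substituent on N5: a methyl group in the methyl member, a trifluoromethyl group in the trifluoromethyl member. It sits directly on N5, an atom that gains a bond, and it stays there in the product. Products: N5 is an amide nitrogen bonded to C3, to C7 and to that varied group. C7 is joined by its double bond to C8, and C8 is bonded to C6, now a ketone carbon with O1 as its carbonyl oxygen.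

The zero of both barriers is the reactant at its lowest located minimum; every barrier below is computed at B3LYP-D3(BJ)/def2-SVP in the gas phase; no structure is optimised anew for the other kind of energy: geometries and harmonic frequencies are those of B3LYP-D3(BJ)/def2-SVP; no lower barrier is named where the two lie within 1.0 kcal/mol; zero-point-corrected means that the zero-point energy of the harmonic vibrations is added to the electronic energy.

In electronic energy, the methyl member has a barrier of 5.9 kcal/mol and the trifluoromethyl member one of 12.5 kcal/mol: the two lie 6.6 kcal/mol apart, and the methyl member has the lower barrier.

In the zero-point-corrected energy the calculation gives 6.0 kcal/mol for the methyl member and 12.2 kcal/mol for the trifluoromethyl member: the methyl member has the lower one, by 6.2 kcal/mol.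

The change from electronic energy to the zero-point-corrected energy moves the methyl member's barrier by +0.1 kcal/mol and the trifluoromethyl member's by -0.3 kcal/mol; the gap between the two, counted as the trifluoromethyl member's barrier less the methyl member's, changes from +6.6 kcal/mol to +6.2 kcal/mol, by 0.4 kcal/mol.

Taking the counted pairs of the class together, 171 pairs of 150 reactions, by size, the median move is 0.2 kcal/mol for a barrier and 0.1 kcal/mol for a gap, and eight gaps of ten move by 0.3 kcal/mol or less; counted over the 104 pairs whose gap is called in electronic energy: the same order in the zero-point-corrected energy in 100, the other order in none, too close to call in 4; this pair is one of those counted.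

Should a further pair of this class come up, the gap in the zero-point-corrected energy is estimated as the gap in electronic energy, plus or minus 0.3 kcal/mol in eight cases of ten; a single barrier is another matter: its median move, 0.2 kcal/mol, is at least twice the gap's, 0.1 kcal/mol; none of these numbers says how accurate the harmonic treatment is.

This pair's gap moves by 0.4 kcal/mol, beyond the 0.3 kcal/mol that eight of ten keep; the pair's order holds: the methyl member has the lower barrier in electronic energy and in the zero-point-corrected energy.

How often such an estimate holds was counted on some computed cases of the class; for further cases it may hold less often.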